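`O=[C:4]=[C:9](Cl)Cl.CC(C)(C(=O)C(F)(F)F)[C:8]#[CH:6]>>CC(C)(C(=O)C(F)(F)F)[C:8]1=[CH:6][C:9](Cl)(Cl)[C:4]1=O`

`O=[C:4]=[C:9](Cl)Cl.CC(C)(c1ccoc1)[C:8]#[CH:6]>>CC(C)(c1ccoc1)[C:8]1=[CH:6][C:9](Cl)(Cl)[C:4]1=O`

The two reactions drawn here belong to one class: read from left to right, each is a [2+2] cycloaddition of a ketene with an alkyne to a cyclobutenone.

The single change between the two structures is one group on the alkyne: a trifluoroacetyl group in the trifluoroacetyl member, a 3-furyl group in the 3-furyl member. The trifluoroacetyl group is a ketone carbonyl that bears a trifluoromethyl group; the 3-furyl group is a five-membered ring of four carbons and one oxygen, attached through a ring carbon. Each alkyne is terminal: C6 carries a hydrogen, and C8 carries a quaternary carbon with two methyl groups and the changed group. That group stands on the atom next to C8, on no atom that gains or loses a bond. The other partner in both members is dichloroketene, in which C4 is the central carbon, double-bonded to oxygen and to C9, and C9 carries two chlorine atoms. In both members two bonds form, C9-C6 and C4-C8, and no bond breaks outright. C9-C4 drops to a single bond and C8-C6 drops to a double bond. Each product is a cyclobutenone: a four-membered ring of carbon atoms with one ketone and one carbon-carbon double bond. In that ring the ketone carbon C4 is bonded to C9, which keeps its two chlorine atoms, and to C8, which keeps the quaternary carbon; C6 keeps its hydrogen and is double-bonded to C8.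

The barriers are given at B3LYP-D3(BJ)/def2-SVP, in the gas phase, all of them; both kinds of energy rest on the geometries computed at B3LYP-D3(BJ)/def2-SVP, and the harmonic frequencies are computed there too; a barrier means, for both members, the height above the separated molecules; gaps of 1.0 kcal/mol or less are left uncalled; for the free energies every molecule counts as an ideal gas at 1 atm and 298.15 K; two freely moving molecules have become one body at the saddle point, which trades translation and rotation for vibration, and the free energy counts this trade where the electronic energy does not. In electronic energy the barrier is 10.0 kcal/mol for the trifluoroacetyl member and 8.8 kcal/mol for the 3-furyl member; between the two lies a gap of 1.2 kcal/mol, the 3-furyl member being the lower. In free energy, the trifluoroacetyl member has a barrier of 23.2 kcal/mol and the 3-furyl member one of 21.4 kcal/mol: the two lie 1.8 kcal/mol apart, and the 3-furyl member has the lower barrier. The change from electronic energy to free energy moves the trifluoroacetyl member's barrier by +13.2 kcal/mol and the 3-furyl member's by +12.6 kcal/mol; the gap, the 3-furyl member's barrier less the trifluoroacetyl member's, goes from -1.2 kcal/mol to -1.8 kcal/mol: a move of 0.6 kcal/mol. Across 73 counted pairs of 68 reactions in this class, a gap moves by 0.9 kcal/mol in the median where a barrier moves by 11.6 kcal/mol (sizes alone), and by 1.9 kcal/mol or less in eight pairs of ten; of the 62 pairs whose gap is called in electronic energy, the order in free energy is the same in 56, the reverse in none and too close to call in 6; the class's count takes in this pair too. As for a further pair of this class, the gap in electronic energy stands for the gap in free energy, give or take 1.9 kcal/mol in eight cases of ten; a barrier by itself moves by 11.6 kcal/mol in the median, at least twice as far as a gap (0.9 kcal/mol); the 1.9 kcal/mol comes from the spread of the gaps' moves and says nothing of the error of the harmonic treatment. Worked on this pair: a move of 0.6 kcal/mol, within the allowance of 1.9 kcal/mol; the order of the two holds, with the 3-furyl member the lower in electronic energy as in free energy.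

How often such an estimate holds was counted on some computed cases of the class; for further cases it may hold less often.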